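The forecaster could see the two structures, the bonds that change, the level and the medium, and it could see no number of the calculation. The drawing shows `C[O:1][CH:4](C)/[C:2](C)=[C:8](\C)N>>C[O:1][C:8](C)(N)/[C:2](C)=[CH:4]\C`.

What changes between the two sides? On the left, O1 carries a methyl group and is bonded to C4, and C4 also bears a methyl group and a hydrogen. C2 carries a methyl group and is double-bonded to C8, and C8 bears a methyl group and an amino group. On the right, O1 is bonded to C8 and the double bond joins C2 to C4. So C8-O1 forms, C4-O1 breaks, C2-C8 drops to a single bond and C4-C2 rises to a double bond. The methoxy group has moved from one end of the chain C4, C2, C8 to the other, and no hydrogen has moved.

How high should the barrier be? The forecaster judged a concerted shift of this kind to be intrinsically difficult, because the oxygen must bridge two carbons separated by a third. It reasoned that the amino group on C8 would act as a strong donor while C4-O1 stretches. Positive charge in the allylic unit would then spread onto nitrogen, and the departing oxygen would carry negative charge. The forecaster pictured a transition state with considerable ion-pair character. The forecaster concluded that this separation would remain costly with no solvent to help, and it inferred its barrier from that cost.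

How long should the two partial bonds be? The forecaster expected both to be long and fairly similar. It reasoned that C4-O1 would be slightly the shorter of the two, because the bond to the amino-bearing carbon should be the weaker and more ionic one.

Where should the saddle point lie along the path? The forecaster judged the two ends to be of comparable stability, and it concluded that the transition state would be central.

Now the energies. Here barriers are counted from the minimum at the reactant end of the path; unless something else is named they are given in electronic energy, in the gas phase, at ωB97M-V/def2-TZVP//B3LYP-D3(BJ)/def2-SVP. The step as a whole carries a 0.2 kcal/mol reaction energy in electronic energy between the minima at the two ends of the path at ωB97M-V/def2-TZVP//B3LYP-D3(BJ)/def2-SVP in the gas phase. For the climb, the calculation gives a barrier of 56.4 kcal/mol in electronic energy above the minimum at the reactant end of the path at ωB97M-V/def2-TZVP//B3LYP-D3(BJ)/def2-SVP in the gas phase. The blind forecast of 33.0 kcal/mol for the barrier in electronic energy above the minimum at the reactant end of the path at ωB97M-V/def2-TZVP//B3LYP-D3(BJ)/def2-SVP in the gas phase lies 23.4 kcal/mol under the calculated value.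

Next comes the geometry. The saddle point has a single imaginary frequency of 182i cm-1, and its reacting atoms form a ring of four atoms. The breaking bond starts the path with a C4-O1 distance of 1.43 Å at the reactant end of the path, and the optimised saddle point has a C4-O1 distance of 2.39 Å at the transition state. The forecast of 2.05 Å for C4-O1 is 0.34 Å shorter than the calculated value. The forming bond ends the path with a C8-O1 distance of 1.44 Å at the product end of the path, and the saddle point has a C8-O1 distance of 2.52 Å at the transition state. The forecast of 2.15 Å for C8-O1 is 0.37 Å shorter than the calculated value. Side by side, C4-O1 at the transition state, 2.39 Å, is shorter than C8-O1, 2.52 Å.

How far has each bond come at the saddle point? In what comes now, bond orders are Wiberg bond orders in the IAO basis and charges are IAO charges, at B3LYP-D3(BJ)/def2-SVP. The two carbon-oxygen contacts show a C8-O1 bond order of 0.19 at the transition state and a C4-O1 bond order of 0.24. The carbon chain shows a C2-C8 bond order of 1.27 and a C4-C2 bond order of 1.54. The migrating oxygen goes from a charge of -0.39 e on O1 at the reactant end of the path to a charge of -0.68 e on O1 at the transition state. Its new partner goes from a charge of 0.12 e on C8 at the reactant end of the path to a charge of 0.25 e on C8 at the transition state. Turning to the motion itself, C4-O1 makes up 82% of the stretching of the two forming and breaking bonds in the imaginary mode. In terms of progress, C8-O1 stands at 20% of its change in bond order at the transition state, and C4-O1 stands at 75% of its change in bond order. Over the pair, the two forming and breaking bonds have made 48% of their change in bond order on average. The blind forecast that the transition state would be central holds: the saddle point is central.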